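Notes to myself on this step: `C1CC1[C@H]([OH:7])c1ccc(cc1)OCc1ccccc1.C1CCN(c2cc[n+:8]([C:9](C(C)C)=O)cc2)C1.O=C(C(C)C)[O-:6]>>[C@H](c1ccc(cc1)OCc1ccccc1)([O:7][C:9](=O)C(C)C)C1CC1.O=C(C(C)C)[OH:6].C1N(CCC1)c1cc[n:8]cc1`

The forecaster pictured a tightly bound ion pair in the gas phase, with the isobutyrate held close to the cationic ring by electrostatics. What happens here is an acyl transfer from an acyl pyridinium ion to an alcohol, with a carboxylate taking the proton. The forecaster had the drawings, the bonds that change, the method and the questions, but no number.

Reading the drawing: O7 is the hydroxyl oxygen of the substrate, on a carbon that also bears a cyclopropyl ring and an aryl ring. C9 is the carbonyl carbon of the isobutyryl group, bonded to N8 of the pyridinium ring. O6 is a carboxylate oxygen of the isobutyrate. O7-C9 forms, H7-O6 forms, C9-N8 breaks and O7-H7 breaks.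

The forecaster thought the pyrrolidine donor would make the acyl group less electrophilic than in a simple pyridinium, yet it judged the group to be very reactive. It expected the charges to be neutralised across the step and the carboxylate to be a strong base in the gas phase, and it reasoned that both points should help the barrier. Reorganising the ion pair and losing some of its electrostatic binding should still cost something.

For the proton, the forecaster reasoned that an alkoxide would be much less stable than a carboxylate in the gas phase. H7 should shift substantially only as O7 bonds to C9. The forecaster expected a shared proton and a clearly stretched O7-H7 bond at the transition state.

The forecaster expected C9-N8 to lengthen as C9 became tetrahedral and the neutral pyridine became a good leaving group. Expulsion should belong to the same step, so some elongation of that bond was expected at the saddle point.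

On to the calculation. Both energies and geometries come from a neural network potential named OrbMol v2. The potential approximates ωB97M-V/def2-TZVPD. A small network trained on like steps at the potential's target DFT level corrected the electronic energies. Barriers are counted from the path's first minimum, as gas-phase electronic energy; at the start of the path the molecules form a single complex.

The climb comes out as a barrier of 8.9 kcal/mol. The blind guess of 13.0 kcal/mol for the barrier lies 4.1 kcal/mol over the calculated value. The step as a whole has an energy change of -20.2 kcal/mol between the path's two minima, where the products lie together as one complex. The barrier counts from a single conformer and arrangement of the partners, and a lower one is not ruled out.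

C9-N8 comes up now. The computation finds C9-N8 at 1.46 Å at the path's start and C9-N8 at 1.53 Å at the saddle point. The forecast of 1.70 Å for C9-N8 is 0.17 Å longer than the calculated value. Bond orders are Wiberg values, from GFN2-xTB. On that scale the saddle point has a C9-N8 bond order of 0.82 in the transition state.

The incoming oxygen shows an O7-C9 separation of 1.93 Å at the saddle, with an O7-C9 bond order of 0.34. The ester linkage appears as O7-C9 at 1.35 Å at the product end.

At O6, the optimised structure has an H7-O6 length of 1.18 Å in the transition structure, with an H7-O6 bond order of 0.46. The acid's bond appears as H7-O6 at 0.98 Å at the product end.

Then comes the bond that gives up the proton, with an O7-H7 bond order of 0.36 at the saddle. For its length, the computed structures have O7-H7 measuring 1.00 Å at the start of the path and O7-H7 at 1.24 Å at the saddle point. The guess of 1.22 Å for O7-H7 is 0.02 Å shorter than the calculated value. Zero-point energy is missing from the electronic energies, while a hydrogen moves in this step. At the end of this path the pyridine has left the carbon; a shallow tetrahedral adduct on the way is not ruled out at the reference level.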